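The bonds to be made and broken, by atom label, stand in this reaction: `[cH:2]1[cH:10][n:5][n:4][cH:3][n:1]1.CS/[CH:6]=[CH:8]/C>>CS[C@H:6]1[C@@H:10]2[CH:2]=[N:1][C@@H:3]([N:4]=[N:5]2)[C@@H:8]1C`.

The step drawn here, read from left to right, is a Diels-Alder reaction of an azine with an alkene or allene.

Two molecules stand on the left. The molecule `c1cnncn1` is a triazine, a six-membered ring of three nitrogens and three carbons. The molecule `C/C=C/SC` is a sulfide built on a carbon-carbon double bond, with a methylthio group at one end and a methyl group at the other, these two groups drawn on opposite sides of the double bond.

C10-C6 and C3-C8 are the two new bonds. C10 and C3 stand opposite each other in the triazine ring, and each carries one hydrogen. C6 carries the methylthio group and one hydrogen, C8 the methyl group and one hydrogen. The step severs no link between atoms. C6-C8 drops to a single bond. In the old ring, C10-N5, N4-C3, C2-C10 and C3-N1 drop to single bonds, and N5-N4 and C2-N1 rise to double bonds.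

The right side holds one molecule, the bicyclic `CS[C@@H:6]1[C@@H:8](C)[C@H:3]2[N:1]=[CH:2][C@@H:10]1[N:5]=[N:4]2`. C10 and C3 are its two bridgeheads, linked by three bridges of two atoms each: C2 with N1, N5 with N4, C6 with C8. C10, C3, C6 and C8 are all drawn as stereocentres.

In this class two molecules become one; both reaction energies are taken between the separate, relaxed molecules of the two sides, the reactant side's energy being taken off the product side's; the level is B3LYP-D3(BJ)/def2-SVP in the gas phase, for geometries and harmonic frequencies too. A correction of +4.2 kcal/mol leads from this step's reaction energy of -13.4 kcal/mol in electronic energy to -9.2 kcal/mol with zero-point energy. The correction is a change in zero-point energy, the energy that every vibration keeps even at absolute zero: two molecules end as one, so free motion has turned into further vibrations, and the product side holds more zero-point energy. Over 22,029 computed steps of every class in which two molecules become one (up to 28 non-hydrogen atoms), the median correction is +4.5 kcal/mol, four in five from +3.4 kcal/mol to +5.6 kcal/mol; so a step of no known class is estimated by its electronic reaction energy plus 4.5 kcal/mol, with 1.1 kcal/mol as the margin. That margin comes from the classes counted, most of them cycloadditions, and holds less often outside them. In this class by itself 586 steps are counted: a median correction of +4.1 kcal/mol, with four in five from +3.6 kcal/mol to +4.6 kcal/mol; the step told here stands inside that range. The finer rule puts the reaction energy with zero-point energy of a further step of the class at its electronic reaction energy plus 4.1 kcal/mol, margin 0.5 kcal/mol, that range's farthest reach from its median; the two margins come from how far the corrections scatter; the error of the level itself is in neither. For this step the coarser estimate is -8.9 kcal/mol, the computed value -9.2 kcal/mol: 0.3 kcal/mol away, inside the coarser rule's margin of 1.1 kcal/mol. By the class's rule the estimate is -13.4 kcal/mol plus 4.1 kcal/mol, or -9.3 kcal/mol: a gap of 0.1 kcal/mol to the computed -9.2 kcal/mol, inside that rule's margin of 0.5 kcal/mol; of the two the class's rule lands nearer.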